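Bonds to track in `CC[C@@:2]1(c2ccc(Cl)cc2)[CH2:5][C:1](=O)[O:4]1>>CC[C:2](c1ccc(Cl)cc1)=[O:4].O=[C:1]=[CH2:5]`: C5-C2 breaks, O4-C1 breaks, C5-C1 rises to a double bond, C2-O4 rises to a double bond. As drawn, from left to right, this step is a [2+2] cycloreversion of a beta-lactone to a ketene and a carbonyl compound. The reactant, `CC[C@@:2]1(c2ccc(Cl)cc2)[CH2:5][C:1](=O)[O:4]1`, holds a four-membered ring. Going round it: C2, C5, C1, O4, and back to C2. C2 is the substituted ring carbon: beyond its ring bonds to C5 and O4 it bears an ethyl group and a phenyl ring with chlorine para to the point of attachment. That makes four different substituents on C2, and the drawing fixes its configuration; it is the one stereocentre in the molecule. C5 is a methylene carbon, with two hydrogens and its bonds to C2 and C1. C1 is the carbonyl carbon of the lactone: it carries an exocyclic oxygen by a double bond, and its single bonds go to C5 and to the ring oxygen O4. O4 bears nothing beyond C2 and C1. The ethyl group and the aryl ring with its chlorine stay out of the list of changing bonds. The four-membered ring is gone in the products, and two molecules stand in its place. In the ketone `CC[C:2](c1ccc(Cl)cc1)=[O:4]`, C2 now bears O4 as a carbonyl oxygen, along with the ethyl group and the aryl ring, and its stereocentre is gone. In the ketene `O=[C:1]=[CH2:5]`, C5 is a terminal methylene doubly bonded to C1, which keeps its own oxygen. Counted from the reactant at its lowest located minimum: electronic energies, gas phase, geometries from B3LYP-D3(BJ)/def2-SVP throughout. At B3LYP/def2-SVP this step's barrier is 48.2 kcal/mol, at B3LYP-D3(BJ)/def2-SVP 47.8 kcal/mol: a move by -0.4 kcal/mol. In its class, 164 steps computed alike, the same change comes to -0.6 kcal/mol in the median and to between -1.1 kcal/mol and 0.0 kcal/mol in eight of ten: this step lies inside that span. A next step of this class computed alike: its barrier at B3LYP/def2-SVP plus the class's median, give or take 0.6 kcal/mol, is what to expect at B3LYP-D3(BJ)/def2-SVP: it held in eight of ten or more of these steps. On this step itself 48.2 kcal/mol with the median added gives 47.6 kcal/mol, 0.2 kcal/mol from the 47.8 kcal/mol at B3LYP-D3(BJ)/def2-SVP: within that allowance; with nothing added the two barriers lie 0.4 kcal/mol apart; this step is itself among the 164 steps counted. This step's barrier is better taken from ωB97M-V/def2-TZVP, which on the same geometries gives 54.8 kcal/mol.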